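How many ways can `C=CC(=C)C1CC1` and `CO/C=C/C#N` join, and how do I tell those ways apart?

Every path starts from these same two molecules, and the differences lie in how they are paired and in the name each path goes by. Start by labelling the atoms. The diene is `C1CC1[C:4]([CH:2]=[CH2:8])=[CH2:6]`: C8 and C6 are its two methylene ends, C2 and C4 are its inner carbons, and C4 carries the cyclopropyl group. The other molecule is `CO/[CH:3]=[CH:5]/C#N`: C3 carries the methoxy group, C5 carries the cyano group, and the two are joined by a double bond.

Two ends of the diene have to meet two ends of that double bond, and there are two ways to pair them. On the meta paths, drawn here as `C1CC1[C:4]([CH:2]=[CH2:8])=[CH2:6].CO/[CH:3]=[CH:5]/C#N>>CO[C@H:3]1[CH2:8][CH:2]=[C:4](C2CC2)[CH2:6][C@@H:5]1C#N`, C8-C3 and C6-C5 form. Walk round that product ring and you find one carbon, C6, between C4 and C5. On the para paths, drawn here as `C1CC1[C:4]([CH:2]=[CH2:8])=[CH2:6].CO/[CH:3]=[CH:5]/C#N>>CO[C@@H:3]1[CH2:6][C:4](C2CC2)=[CH:2][CH2:8][C@H:5]1C#N`, C8-C5 and C6-C3 form. Walk round this ring and you find two atoms between C4 and C5 on either side. Each pairing comes with an endo and an exo form, named by reference to the cyano group, and this gives four paths: endo meta, endo para, exo meta and exo para. In all four the reacting atoms form a ring of six atoms at the transition state.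

The changes in the old bonds are shared by all four. C2-C4 rises to a double bond. C8-C2 drops to a single bond, C4-C6 drops to a single bond, and C3-C5 drops to a single bond.

Three questions are open, and we leave the answers alone until we reach them. What lengths do the new bonds have at each transition state? How high is each barrier? What sets the transition states apart?

Begin with the endo meta path, where the optimised structure has C8-C3 at 2.25 Å and C6-C5 at 2.21 Å at the transition state of the endo meta path. Now take the endo para path, with its other pairing: C8-C5 at the transition state of the endo para path, 2.31 Å, is longer than C6-C3, 2.11 Å. Back on the meta pairing, for the exo form, C8-C3 at the transition state of the exo meta path, 2.13 Å, is shorter than C6-C5, 2.30 Å. The exo para path comes to C8-C5 at 2.38 Å and C6-C3 at 2.07 Å at the transition state of the exo para path.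

Now for the barriers. In what follows, the level is ωB97M-V/def2-TZVP//B3LYP-D3(BJ)/def2-SVP in the gas phase, the energies are given in electronic energy and a barrier is counted from the separated molecules, unless something else is named. For all four paths, in rising order of the barrier in electronic energy above the separated molecules at ωB97M-V/def2-TZVP//B3LYP-D3(BJ)/def2-SVP in the gas phase: the exo para path, 24.3 kcal/mol, and the endo meta path, 24.7 kcal/mol, and the endo para path, 25.3 kcal/mol, and the exo meta path, 25.3 kcal/mol, about the same. Now set two of them side by side: the barrier in electronic energy above the separated molecules at ωB97M-V/def2-TZVP//B3LYP-D3(BJ)/def2-SVP in the gas phase of the exo para path and that of the endo meta path lie 0.4 kcal/mol apart, which counts as about the same. On the verdict, the exo para path and the endo meta path lie too close to name a winner. Within the para pairing, the barrier in electronic energy above the separated molecules at ωB97M-V/def2-TZVP//B3LYP-D3(BJ)/def2-SVP in the gas phase of the exo para path lies 1.1 kcal/mol below that of the endo para path. The whole series spans a range of 1.1 kcal/mol between the lowest and the highest value of the barrier in electronic energy above the separated molecules at ωB97M-V/def2-TZVP//B3LYP-D3(BJ)/def2-SVP in the gas phase in the series.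

What of the products? In rising order of the reaction energy in electronic energy between the separate, relaxed molecules of the two sides at ωB97M-V/def2-TZVP//B3LYP-D3(BJ)/def2-SVP in the gas phase: the endo meta path, -42.3 kcal/mol, and the exo meta path, -42.3 kcal/mol, and the endo para path, -41.9 kcal/mol, and the exo para path, -41.9 kcal/mol, about the same.

Next, what sets the transition states apart? Two definitions come in here: the charges are IAO charges and the bond orders are of Wiberg's kind, in the IAO basis, at B3LYP-D3(BJ)/def2-SVP. Look again at the new bonds of the endo meta path. At the transition state of the endo meta path, C6-C5 and C8-C3 are about equally far along. Turn to the exo para path. C6-C3 is further along than C8-C5 at the transition state of the exo para path. And where do the transition states stand along their paths? The transition state is early in all four paths.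

Now the charges. C6 is a diene end on every path, and its partner is C5 on the meta paths and C3 on the para paths. In rising order of the charge on C6 at the transition state: the endo para path, -0.28 e, and the exo para path, -0.28 e, about the same; the exo meta path, -0.25 e, and the endo meta path, -0.24 e, about the same. On the other molecule, the calculation has 0.08 e on C3 at the transition state of the endo meta path and -0.21 e on C5. The matching atoms carry 0.11 e on C3 at the transition state of the exo para path and -0.27 e on C5.

Finally, look at the two paths once more with the method used for the geometries. The exo para path has a barrier of 17.5 kcal/mol in electronic energy above the separated molecules at B3LYP-D3(BJ)/def2-SVP in the gas phase on the exo para path. The endo meta path has a barrier of 18.2 kcal/mol in electronic energy above the separated molecules at B3LYP-D3(BJ)/def2-SVP in the gas phase on the endo meta path.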